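`C[C@@H:4](c1c(F)c(F)c(F)c(F)c1F)[OH:6].C1CC1[CH:2]=[O:5]>>C[C:4](c1c(F)c(F)c(F)c(F)c1F)=[O:6].C1CC1[CH2:2][OH:5]`

`C[C@@H:4](c1c(F)c(F)c(F)c(F)c1F)[OH:6].COC[CH:2]=[O:5]>>C[C:4](c1c(F)c(F)c(F)c(F)c1F)=[O:6].COC[CH2:2][OH:5]`

Read from left to right, both reactions drawn here are of one class: each is an uncatalysed transfer of two hydrogens from an alcohol to a carbonyl group.

The single change between the two structures is the group on the aldehyde carbon C2. In the cyclopropyl member that group is a cyclopropyl ring, and in the methoxymethyl member it is a methoxymethyl group. The ring has three carbons. It is joined to C2 through one of its ring carbons. In the methoxymethyl group a methylene carbon is joined to C2 and carries the methoxy oxygen, two bonds away from C2. So in each member the changed group sits directly on C2, an atom that gains a bond.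

The rest is shared. The alcohol is the same molecule in both: C4 carries a methyl group, a pentafluorophenyl ring, the hydroxyl O6-H6 and the hydrogen H4. The aldehyde has C2 double-bonded to O5, and C2 also keeps a hydrogen of its own.

In both reactions H4-C4 breaks and H4-C2 forms, so H4 ends up on the aldehyde carbon. O6-H6 breaks and H6-O5 forms, so H6 ends up on the aldehyde oxygen. C4-O6 rises to a double bond. C2-O5 drops to a single bond. The group on C2 keeps all its own bonds.

The alcohol leaves as a methyl pentafluorophenyl ketone, the same in both. Each aldehyde leaves as a primary alcohol, with the cyclopropyl ring or the methoxymethyl group still on C2.

Both media use one set of geometries, optimised in the gas phase; a gap is called only where it is larger than 1.0 kcal/mol; all barriers here are electronic energies from one level, B3LYP-D3(BJ)/def2-SVP; the zero of both barriers is the separated molecules.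

The cyclopropyl member comes to a barrier of 18.9 kcal/mol in the gas phase, the methoxymethyl member to one of 17.3 kcal/mol, a gap of 1.6 kcal/mol with the methoxymethyl member as the lower.

For the cyclopropyl member the barrier in a conductor-like polarizable continuum model of acetonitrile is 20.8 kcal/mol, for the methoxymethyl member it is 20.0 kcal/mol; the gap, 0.8 kcal/mol, is too close to call.

The cyclopropyl member's barrier moves by +1.9 kcal/mol from the gas phase to the conductor-like model of acetonitrile, the methoxymethyl member's by +2.7 kcal/mol; with its sign, as the methoxymethyl member's barrier less the cyclopropyl member's, the gap reads -1.6 kcal/mol and then -0.8 kcal/mol: a move of 0.8 kcal/mol.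

Among 271 counted pairs that 267 reactions of the class form, a barrier's move has a median size of 2.4 kcal/mol, a gap's move one of 0.4 kcal/mol, and eight of ten gaps move by no more than 0.9 kcal/mol; of the 163 pairs with a called gap in the gas phase the order is the same in the conductor-like model of acetonitrile for 133, the other way round for none and too close to call for 30; the class's count takes in this pair too.

Turning to a further pair of the class, the gap in the conductor-like model of acetonitrile is estimated as the gap in the gas phase, plus or minus 0.9 kcal/mol in eight cases of ten; against a gap's 0.4 kcal/mol, a barrier's own median move is 2.4 kcal/mol: twice as much or more; these numbers leave aside how near the continuum model comes to the truth.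

This pair's gap moves by 0.8 kcal/mol, within the allowance of 0.9 kcal/mol; the pair's order, called in the gas phase, comes too close to call in the conductor-like model of acetonitrile.

How often such an estimate holds was counted on some computed cases of the class; for further cases it may hold less often.

On the same geometries the more reliable ωB97M-V/def2-TZVP gives gas-phase barriers of 28.7 kcal/mol for the cyclopropyl member and 27.8 kcal/mol for the methoxymethyl member.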